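What happens to the bonds in this step, what barrier does it have, and what do I allow for on a next step of its class?

Start with the groups on the atoms that react, which you can read straight off the drawing: `O=[C:3]=[CH:1]Cl.C[C:7]1=[CH:9]C1>>C[C@:7]12C[C@H:9]1[C@H:1](Cl)[C:3]2=O`.

As drawn, from left to right, this step is a [2+2] cycloaddition of a ketene with an alkene to a cyclobutanone.

Take the ketene, `O=[C:3]=[CH:1]Cl`, one atom at a time. C3 carries the oxygen by a double bond and is joined to C1 by a second double bond, and it bears no other group. C1 bears a chlorine and a hydrogen. Now the alkene, `C[C:7]1=[CH:9]C1`. Its ring holds three carbons: C7, C9 and a methylene carbon. C7 and C9 are joined by the ring's double bond. C7 bears a methyl group, C9 bears a hydrogen, and each of the two is also bonded to the methylene carbon.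

Now the changes between the labelled atoms. Two bonds form. C1-C9 joins the chlorine-bearing carbon of the ketene to the hydrogen-bearing carbon of the alkene. C3-C7 joins the central carbon of the ketene to the methyl-bearing carbon. C1-C3 drops to a single bond, and C7-C9 drops to a single bond. The carbon-oxygen double bond on C3 stands on both sides of the arrow.

What is new in `C[C@:7]12C[C@H:9]1[C@H:1](Cl)[C:3]2=O` is a ring of four carbons, C1, C3, C7 and C9, which shares one edge, C7-C9, with the ring of three. C1 now bears chlorine, hydrogen and two ring carbons, C3 is the ring's carbonyl carbon, C7 bears the methyl group and three ring carbons, and C9 bears hydrogen and three ring carbons.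

On geometries from B3LYP-D3(BJ)/def2-SVP throughout: electronic energies in the gas phase, with barriers from the separated molecules.

8.7 kcal/mol at B3LYP-D3(BJ)/def2-SVP, 15.8 kcal/mol at ωB97M-V/def2-TZVP: this step's barrier moves by +7.1 kcal/mol between the two.

Over 86 steps of the class, computed alike, that change has a median of +5.5 kcal/mol; its middle eight tenths run from +4.8 kcal/mol to +6.7 kcal/mol: this step lies over the upper end of that span.

Add the class's median to a barrier at B3LYP-D3(BJ)/def2-SVP: in eight of ten or more of these steps the sum lay within 1.2 kcal/mol of the barrier at ωB97M-V/def2-TZVP; on a next step of the class allow for as much.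

Tried on this step: 14.2 kcal/mol expected, 15.8 kcal/mol found at ωB97M-V/def2-TZVP: off by 1.6 kcal/mol, outside the allowance.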